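Notes for later, two computed reactions to keep side by side: the first reaction is `C=[C:12](C#N)[CH2:4][O:3][C:14](N)=O>>[O:3]=[CH2:4].C=[C:12](C#N)[C:14](N)=O`, and the second reaction is `N[CH:5](O)C/[CH:10]=[N:1]/[CH3:9]>>N[C:5]1(O)C[CH:10]1[N:1]=[CH2:9].[H][H]`.

Start with the left side of the first drawing and walk along the chain. The reactant is a carbamate. C14 is the carbonyl carbon: it holds a doubly bonded oxygen and an amino group, and its third bond runs to the ester oxygen O3. From O3 the chain goes on to the methylene carbon C4, and C4 hangs on C12. C12 is an alkene carbon: its double bond goes to a terminal methylene, and it also carries the cyano group. Hydrogens sit on three places in this drawing: the terminal methylene, C4 and the amino group.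

Now the changes. C14-O3 breaks and C4-C12 breaks. The new bond C14-C12 forms, and C4-O3 rises to a double bond. In plain words, the carbonyl carbon trades its oxygen partner for C12, while O3 stays with C4 and leaves in formaldehyde. At the transition state the reacting atoms C12, C4, O3 and C14 form a ring of four atoms, and each side of that ring is one of the bonds just named. On the right of the arrow stand formaldehyde and an alkene in which C12 carries the cyano group and a primary amide. The carbamate is gone, and C14 is now the amide carbon. The terminal methylene, the cyano group and the amino group come through unchanged in the drawing, and the hydrogens on C4 stay on C4.

Each barrier is counted from the minimum at the reactant end of the path; all stand at ωB97M-V/def2-TZVP on geometries from B3LYP-D3(BJ)/def2-SVP in the gas phase. Temperature 298.15 K; zero-point and thermal terms from a frequency calculation at B3LYP-D3(BJ)/def2-SVP. From electronic energy to free energy, the first reaction's barrier in kcal/mol reads 97.5 (electronic energy), 93.7 (zero-point energy added), 93.9 (enthalpy), 94.8 (free energy, harmonic, 1 atm), 94.1 (free energy, low modes after Grimme, 1 M).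

Over to the left side of the second drawing, an open chain with quite different groups. C5 carries an amino group, a hydroxy group and the hydrogen H5, and a methylene links it to C10. C10 bears one hydrogen and is doubly bonded to N1: an imine. N1 in turn carries the methyl carbon C9, and H9 is one of the methyl hydrogens. Hydrogens are spread over the whole chain here: on C9, C10, C5, the methylene between C5 and C10, the amino group and the hydroxy group.

Six bonds change in the drawing. C5-H5 breaks and C9-H9 breaks, and the new bond H5-H9 forms, which gives dihydrogen. C5-C10 forms, and with the methylene between those two carbons a three-membered ring closes. C10-N1 drops to a single bond, and C9-N1 rises to a double bond, so the imine has shifted along the nitrogen: C9 is now its methylene end. The reacting atoms H5, H9, C9, N1, C10 and C5 form a ring of six atoms at the transition state. On the right stand dihydrogen and a cyclopropane, with the amino and hydroxy groups both on C5 and the imine nitrogen N1 on C10.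

For the second reaction, in kcal/mol: 96.6 in electronic energy, 90.6 with zero-point energy, 90.0 as an enthalpy, 91.8 as a free energy (harmonic, 1 atm), 91.6 as a free energy (low modes after Grimme, 1 M). Moving the standard state from 1 atm to 1 M leaves both free-energy barriers as they are: in each reaction one species goes in and one saddle point comes out. Apart from the standard state, the last step moves the first reaction's barrier by about -0.8 and the second's by about -0.2 kcal/mol: the low modes' treatment after Grimme.

Back to the two drawings for a look across. In each of them a new carbon-carbon bond appears, and in each a new double bond stands where a single bond to a heteroatom stood: carbon to oxygen in the first reaction, carbon to nitrogen in the second. The groups are another matter. The first reaction carries a cyano group, an alkene and a carbamate; the second carries an imine and a carbon with amino and hydroxy groups on it. The first drawing ends in open chains, and the second ends with a three-membered ring.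

Reading across the changing bonds of both drawings, in the second reaction a hydrogen is among the atoms whose bonds form or break, in the first reaction none is; both start from one molecule and end as more than one; the two are paired because their electronic barriers lie within 5.0 kcal/mol, their heavy atoms within three, they share no molecule and are not of one class. In electronic energy the two barriers lie within 1.0 kcal/mol of each other; in free energy (low modes after Grimme, 1 M) the first reaction's is the higher by 2.5 kcal/mol. Zero-point energy gives +2.2, the step to enthalpy +0.8, the step to free energy -0.9 and the last step -0.5 kcal/mol to the first reaction's barrier less the second's: in sum +1.6 kcal/mol, from +0.9 kcal/mol in electronic energy to +2.5 kcal/mol in free energy (low modes after Grimme, 1 M); a plus raises the first reaction's barrier against the second's. No other step moves the gap as far as zero-point energy does; that step leads in 81 of every 100 pairs of this kind (a hydrogen at the changing bonds in one reaction alone; both from one molecule to more than one) chosen as this one is, computed alike, in which one step leads at all; what zero-point energy gives, the step to free energy takes back in part. Adding zero-point energy moves the second reaction's barrier by -6.0 and the first reaction's by -3.8 kcal/mol: the second reaction's step is the lower.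

C9-H9 breaks in the methyl group attached to N1 of the imine.

Counted off the drawings, the first reaction has six bonds to hydrogen at its start and the second ten. Above 2,500 cm-1 the first reaction has six modes in the reactant and six at the saddle point, the second ten and eight; in both the first count equals the number of bonds to hydrogen atoms; in the second reaction two bonds to hydrogen break, C5-H5 and C9-H9, and two such modes are missing at the saddle point; in the first reaction none breaks and none is missing. Of the two zero-point steps the modes above 2,500 cm-1 give -0.8 in the first reaction and -8.3 kcal/mol in the second, the lower in the second reaction; all other modes together give -3.0 in the first and +2.3 kcal/mol in the second. As in 82 of 100 pairs of this kind, the reaction with a hydrogen among the atoms whose bonds form or break has the lower zero-point step; this share is counted over all pairs of the kind, and asks only which zero-point step is the lower. The modes above 2,500 cm-1 are the stretches of the bonds to hydrogen; in the second reaction the two bonds to hydrogen that break have no such stretch at the saddle point, and these stretches' zero-point energy comes off the barrier; of the gap of 7.5 kcal/mol that the modes above 2,500 cm-1 put between the two zero-point steps, all other modes together close 5.3 kcal/mol again.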